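On seeing `O=C/[CH:4]=[CH:3]/[C:8](=[O:1])[NH:7]O` and `[O:1]=[C:8]=[CH:3][CH:4](C=O)[NH:7]O` side by side, the forecaster thought of a thermal shift of nitrogen from one carbon to another along a conjugated chain. The drawn structures show what has to happen. In the reactant N7 carries a hydroxy group and is bonded to the carbonyl carbon C8. C8 is joined to C3, and C3 is joined by a double bond to C4, which bears the aldehyde group. In the product N7 sits on C4, and C8 stands in a cumulated unit with C3 on one side and O1 on the other. N7-C4 forms and N7-C8 breaks. C3-C4 drops to a single bond, and C8-C3 rises to a double bond. The labelled reaction is `O=C/[CH:4]=[CH:3]/[C:8](=[O:1])[NH:7]O>>O=C[CH:4]([CH:3]=[C:8]=[O:1])[NH:7]O`. The reacting atoms N7, C8, C3 and C4 form a ring of four atoms at the transition state.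

The forecaster reasoned that the migrating nitrogen would have to keep partial bonding to both carbons at once inside this small ring. It reasoned that the reactant would give up the stabilising interplay of N7 with the carbonyl group at C8, and that the conjugation of the carbon-carbon double bond with both carbonyl groups would go as well. The forecaster judged the cumulated unit of the product to be a group of high energy, so that the step should cost energy overall. It thought that a four-centre shift of this kind should also be electronically disfavoured. The forecaster assumed that the aldehyde group on C4 and the hydroxy group on N7 would help somewhat, but that this help should not outweigh the costs. The forecaster concluded that the barrier would be high. The forecaster inferred that a costly step should place the transition state late. The forming bond was expected to be fairly short already, and the breaking bond was expected to be clearly stretched, with the two lengths expected close to each other.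

The geometry comes first. In the calculation the path has a single stage. The bond between nitrogen and the carbonyl carbon starts from an N7-C8 distance of 1.38 Å at the reactant end of the path, and the new bond ends at an N7-C4 distance of 1.46 Å at the product end of the path. Between these limits the optimised saddle point has an N7-C4 distance of 1.97 Å at the transition state. On this forming bond, the forecast of 1.95 Å for N7-C4 is 0.02 Å shorter than the calculated value and counts as a hit. The bond that is given up appears in the same structure with an N7-C8 distance of 1.57 Å. The forecast of 1.90 Å for N7-C8 is 0.33 Å longer than the calculated value.

How far have the bonds come in electronic terms? For what follows, the charges are IAO charges and the bond orders are of Wiberg's kind, in the IAO basis, at B3LYP-D3(BJ)/def2-SVP. The four-membered ring holds an N7-C4 bond order of 0.52 at the transition state and an N7-C8 bond order of 0.79. Along the carbon chain the analysis finds a C3-C4 bond order of 1.25 and a C8-C3 bond order of 1.31, and the carbonyl group carries a C8-O1 bond order of 1.74. Expressed as progress, N7-C4 stands at 51% of its change in bond order, and N7-C8 stands at 32% of its change in bond order. For the pair, the two forming and breaking bonds have made 41% of their change in bond order on average. The measure of how evenly the changes run is a synchronicity of 0.77 at the transition state. As to where the saddle point lies on the path, the blind forecast that the transition state would be late does not hold: the saddle point is central.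

The nitrogen atom goes from a charge of -0.17 e on N7 at the reactant end of the path to a charge of -0.09 e on N7 at the transition state. Carbon C4 goes from a charge of -0.15 e on C4 at the reactant end of the path to a charge of -0.04 e on C4 at the transition state.

The energies remain. Their convention is this: barriers are counted from the minimum at the reactant end of the path; unless something else is named they are given in electronic energy, in the gas phase, at ωB97M-V/def2-TZVP//B3LYP-D3(BJ)/def2-SVP. The two ends of the path are separated by a 14.6 kcal/mol reaction energy in electronic energy between the minima at the two ends of the path at ωB97M-V/def2-TZVP//B3LYP-D3(BJ)/def2-SVP in the gas phase. At the level of the geometry optimisation the step has a 61.1 kcal/mol barrier in electronic energy above the minimum at the reactant end of the path at B3LYP-D3(BJ)/def2-SVP in the gas phase. A second functional gives a 63.6 kcal/mol barrier in electronic energy above the minimum at the reactant end of the path at M06-2X/def2-TZVP//B3LYP-D3(BJ)/def2-SVP in the gas phase. The reference treatment yields a 62.4 kcal/mol barrier in electronic energy above the minimum at the reactant end of the path at ωB97M-V/def2-TZVP//B3LYP-D3(BJ)/def2-SVP in the gas phase. Set against that number, the blind forecast of 56.0 kcal/mol for the barrier in electronic energy above the minimum at the reactant end of the path at ωB97M-V/def2-TZVP//B3LYP-D3(BJ)/def2-SVP in the gas phase lies 6.4 kcal/mol under the calculated value.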